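Student: Can you walk me through this step, `CC(C)C1([S@@H+:6][SiH2-:7])CC1>>CC(C)C1([S:6][SiH3:7])CC1`?

Tutor: At the saddle point, does H6 still belong to S6, does it already belong to Si7, or is it shared between them? Start with the drawing. The step drawn here, read from left to right, is a shift of a hydrogen from sulfur to silicon in the Lewis adduct of a silylene with a single thiol molecule, the second half of the insertion into the S-H bond, computed in the gas phase. The substituent is a three-membered carbon ring with an isopropyl group on one ring carbon. S6 is attached to that same ring carbon. On the left, S6 carries a formal plus charge and holds H6, while Si7 carries a formal minus charge and two hydrogens. On the right, both formal charges are gone and Si7 holds three hydrogens. So Si7-H6 forms and S6-H6 breaks.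

How long are these two bonds at the crossing? The optimised saddle point has Si7-H6 at 1.65 Å and S6-H6 at 1.62 Å at the transition state. For scale, the two ends of the path carry an S6-H6 distance of 1.35 Å at the reactant end of the path and an Si7-H6 distance of 1.49 Å at the product end of the path.

How far has each bond come? Here, by bond order is meant the Wiberg bond order in the IAO basis, by charge the IAO charge, at B3LYP-D3(BJ)/def2-SVP. The saddle point carries an Si7-H6 bond order of 0.54 at the transition state and an S6-H6 bond order of 0.43. In the calculation, Si7-H6 has made 58% of its change in bond order, and S6-H6 has made 57% of its change in bond order. At the transition state, Si7-H6 and S6-H6 are about equally far along, and this is a central transition state.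

Where does the charge sit during the crossing? The silicon end starts as Si7 with a charge of -0.07 e at the reactant end of the path and reaches the saddle point as Si7 with a charge of 0.17 e at the transition state. The sulfur end pairs S6 with a charge of 0.22 e at the reactant end of the path with S6 with a charge of -0.03 e at the transition state.

How high is the crossing? For the energies, unless the sentence names something else, read every energy as electronic energy at ωB97M-V/def2-TZVP on geometries from B3LYP-D3(BJ)/def2-SVP in the gas phase and every barrier as measured from the minimum at the reactant end of the path. The calculation gives an 18.4 kcal/mol barrier in electronic energy above the minimum at the reactant end of the path at ωB97M-V/def2-TZVP//B3LYP-D3(BJ)/def2-SVP in the gas phase.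

And where does the step end? The path closes with a -46.8 kcal/mol reaction energy in electronic energy between the minima at the two ends of the path at ωB97M-V/def2-TZVP//B3LYP-D3(BJ)/def2-SVP in the gas phase.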